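Which bonds must be made and broken in the step `O=[C:2]1[CH2:6][C:1](Cl)=[CH:3][C@H:4](c2ccccc2)[O:5]1>>O=[C:2]=[O:5].Cl[C:1](=[CH2:6])/[CH:3]=[CH:4]/c1ccccc1`, and what stands on each side of it?

The step drawn here, read from left to right, is a retro-hetero-Diels-Alder loss of carbon dioxide from a 3,6-dihydro-2-pyranone to a diene.

C6-C2 and C4-O5 break, C6-C1, C3-C4 and O5-C2 each rise to a double bond, and C1-C3 drops to a single bond. No two atoms unbonded in the reactant become bonded. The reactant `O=[C:2]1[CH2:6][C:1](Cl)=[CH:3][C@H:4](c2ccccc2)[O:5]1` is a cyclic ester with a six-membered ring of C2, C6, C1, C3, C4 and O5. C2 is the carbonyl carbon: it carries a doubly bonded oxygen outside the ring and is joined to O5 and to the methylene carbon C6. C1 bears the chlorine atom and is double-bonded to C3, which carries one hydrogen. C4 bears the phenyl group and one hydrogen and is the stereocentre of the ring. On the product side stand two separate molecules. One is `O=[C:2]=[O:5]`, in which C2 is double-bonded to O5 and to the oxygen of the old carbonyl group. The other is the open-chain diene `[CH2:6]=[C:1](Cl)/[CH:3]=[CH:4]/c1ccccc1`, with C6 as its methylene end and the chain running through C1 and C3 to C4. C1 and the phenyl group are drawn trans across the C3-C4 double bond, and this molecule has no stereocentre.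

All energies are electronic energies in the gas phase; one set of geometries, optimised at B3LYP-D3(BJ)/def2-SVP, serves both levels; a reaction energy is the difference between the separate, relaxed molecules of the two sides.

At B3LYP-D3(BJ)/def2-SVP this step's reaction energy is -3.4 kcal/mol; at B3LYP-D3(BJ)/def2-TZVP it is -8.9 kcal/mol, a shift of -5.5 kcal/mol.

Within the class, over 492 counted steps, shifts run from -7.1 kcal/mol to -5.9 kcal/mol in eight cases of ten, with a median of -6.4 kcal/mol; this step is among those counted and lies over that span.

Given a further step of the class, take 6.4 kcal/mol off the value at B3LYP-D3(BJ)/def2-SVP, and the result estimates its reaction energy at B3LYP-D3(BJ)/def2-TZVP, give or take 0.7 kcal/mol, that span's farthest reach from its median; that margin is on the change of level alone.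

On this step: -3.4 kcal/mol less 6.4 kcal/mol gives -9.8 kcal/mol, where B3LYP-D3(BJ)/def2-TZVP gives -8.9 kcal/mol; the difference, 0.9 kcal/mol, is outside the margin.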